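Notes on the six-membered ring that loses nitrogen. Start with the drawing: `CC(C)(C)[C@@H]1C=CCN=N1` is a six-membered ring with two neighbouring nitrogens joined by a double bond. With labels it is `CC(C)(C)[C@@H:7]1[CH:6]=[CH:2][CH2:5][N:9]=[N:4]1`. C7 carries the tert-butyl group and one hydrogen, and it is bonded to N4. On the other side of the nitrogen pair, C5 is a methylene carbon with two hydrogens, bonded to N9. The ring's carbon-carbon double bond lies between C6 and C2, so C6 is the neighbour of C7 and C2 the neighbour of C5. The two ring carbons attached to nitrogen are therefore different as drawn: one bears the tert-butyl group, the other bears only hydrogens.

The whole change is `CC(C)(C)[C@@H:7]1[CH:6]=[CH:2][CH2:5][N:9]=[N:4]1>>CC(C)(C)/[CH:7]=[CH:6]/[CH:2]=[CH2:5].[N:9]#[N:4]`, which gives `[CH2:5]=[CH:2]/[CH:6]=[CH:7]/C(C)(C)C` and `[N:9]#[N:4]`. C7-N4 breaks and C5-N9 breaks, and the ring opens. C7-C6 rises to a double bond, C2-C5 rises to a double bond, and C6-C2 drops to a single bond. N9-N4 ends as the triple bond of the nitrogen molecule. The tert-butyl group stays on C7 throughout.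

Open questions for the path. Where does the transition state lie? How high is it? And with one end of the nitrogen pair on a tert-butyl carbon and the other on a methylene, do C7-N4 and C5-N9 change together or one after the other?

Conventions, for later reference: what follows is electronic energy at B3LYP-D3(BJ)/def2-SVP in the gas phase wherever nothing else is named, with each barrier counted from the minimum at the reactant end of the path. Also, bond orders are Wiberg bond orders in the IAO basis and charges are IAO charges.

The two carbon-nitrogen bonds are the things to watch along the path. In the calculation, at 25% of the stretch of the path in which the bonds change the electronic energy at B3LYP-D3(BJ)/def2-SVP in the gas phase is 8.9 kcal/mol above the minimum at the reactant end of the path, with C7-N4 at 1.83 Å (bond order 0.59), C5-N9 at 1.81 Å (0.62).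

Next, the saddle point itself. The transition state comes at 26% of the stretch of the path in which the bonds change, and judged by how far the bond changes have come, the transition state is early. The computed climb to it comes out as a barrier of 9.0 kcal/mol in electronic energy above the minimum at the reactant end of the path at B3LYP-D3(BJ)/def2-SVP in the gas phase. Beside it stands a barrier of 12.2 kcal/mol in electronic energy above the minimum at the reactant end of the path at ωB97M-V/def2-TZVP//B3LYP-D3(BJ)/def2-SVP in the gas phase.

Now the question of order for the two breaking bonds. At the transition state, C7-N4 and C5-N9 are about equally far along. Over the whole path, along the path C7-N4 and C5-N9 change together, and along the path the bonds change in one stage. For each bond on its own, C7-N4 reaches half of its change at 33% of the stretch of the path in which the bonds change, and C5-N9 reaches half of its change at 33% of that stretch.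

The last place to look is the end of the stretch, at the same two carbon-nitrogen bonds. There, at 99% of the stretch of the path in which the bonds change the electronic energy at B3LYP-D3(BJ)/def2-SVP in the gas phase is 21.7 kcal/mol below the minimum at the reactant end of the path, with C7-N4 at 2.49 Å (bond order 0.05), C5-N9 at 2.61 Å (0.05).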